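`C[S@:7]([CH2:3][C:4](C=O)=[CH2:8])=[O:2]`

The ring of atoms in which the bonds change at the saddle point of this step has five members, S7, O2, C8, C4 and C3, and the reaction as drawn shows where each of them stands: `C[S@:7]([CH2:3][C:4](C=O)=[CH2:8])=[O:2]>>C[S:7][O:2][CH2:8][C:4](C=O)=[CH2:3]`. As drawn, from left to right, this step is a [2,3]-sigmatropic rearrangement of an allylic sulfoxide or selenoxide (the Mislow-Evans type).

The reactant `[CH2:8]=[C:4](C=O)[CH2:3][S@@:7](C)=[O:2]` is a sulfoxide. Its sulfur, S7, carries a methyl group, the oxygen O2 and the methylene carbon C3, and it is drawn as a stereocentre. C3 is joined to C4, and C4 is doubly bonded to the methylene end C8, so that C3, C4 and C8 make up an allyl unit with the sulfur on C3. The terminal carbons C3 and C8 each carry two hydrogens and no other group. The one substituent on the allyl unit is a formyl group, and it stands on C4, the inner carbon of the three. Its carbon-oxygen double bond lies next to the carbon-carbon double bond of the unit in the reactant and again in the product.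

The product `[CH2:3]=[C:4](C=O)[CH2:8][O:2][S:7]C` is a sulfenate ester. Here S7 carries the same methyl group and is singly bonded to O2, O2 is joined to C8, and C4 is doubly bonded to C3. The sulfur has lost its third substituent, and the stereocentre drawn in the reactant is gone.

Five bonds of the ring are involved. C8-O2 forms, and this new bond joins the oxygen to the far end of the allyl unit. C3-S7 breaks, and this takes the sulfur off the near end. C4-C3 rises to a double bond. C8-C4 drops to a single bond. S7-O2 drops to a single bond, and these two atoms stay linked on each side of the arrow. The allyl unit has thus moved its point of attachment from sulfur at C3 to oxygen at C8, while the methyl group stays on S7 and the formyl group stays on C4.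

How far a bond has come means the share that it has made of its change in Wiberg bond order between the path's two ends; energies are electronic, at B3LYP-D3(BJ)/def2-SVP, in the gas phase, counted from the minimum at the reactant end of the path. This step's barrier is 13.2 kcal/mol and its reaction energy -4.2 kcal/mol. The saddle point has C8-O2 at 1.91 Å (bond order 0.47) and C3-S7 at 2.34 Å (bond order 0.45). The 96 steps of its class, computed alike, have a median of 45% for how far the two forming and breaking bonds have come at the saddle point, and eight of ten lie between 39% and 49%; here it is 46% on the mean: this step lies inside that span. These steps split at their median reaction energy, -10.2 kcal/mol: the more downhill half has its saddle points at a median of 43%, the other half at 47%: in this class the bonds have come less far at the saddle points of the more downhill steps; this step is of the less downhill half. Its class beside two others computed alike, in the order of their median reaction energies; each gives that median and the median of how far the bonds have come at the saddle points: 382 steps of the kind a 1,3-dipolar cycloaddition of a nitrile sulfide to an alkyne: -75.1 kcal/mol, 18%; this step's own class, 96 steps: -10.2 kcal/mol, 45%; 93 steps of the kind an uncatalysed transfer of two hydrogens from an alcohol to a carbonyl group: +5.8 kcal/mol, 51%. Eight of ten or more of the steps of this step's class keep within 6 points of its median; allow for as much on a next step of the class; less far the more downhill that next step is. The def2-SVP basis is too small for the bonds of oxidised sulfur. With the geometries unchanged, a better level, ωB97M-V/def2-TZVP, gives this step a barrier of 24.2 kcal/mol and a reaction energy of +5.9 kcal/mol. In electronic energy the step is therefore uphill, not downhill. At ωB97M-V/def2-TZVP the median reaction energy for this step's class would be about -1 kcal/mol in place of -10.2 kcal/mol. At ωB97M-V/def2-TZVP the median reaction energy for the 1,3-dipolar cycloaddition of a nitrile sulfide to an alkyne would be about -83 kcal/mol in place of -75.1 kcal/mol. By experiment, the equilibrium between an allylic sulfoxide and its sulfenate usually lies on the side of the sulfoxide.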